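I start with what is drawn. The reactant is `C[C@H:3]1[O:2][C:5](=O)[C:1]1(O)O`. It is a ring of four atoms: C1, C3, O2 and C5. C3 carries a methyl group and a hydrogen. C1 carries two hydroxyl groups. C5 carries the carbonyl oxygen and is joined to O2. The products are `C[CH:3]=[C:1](O)O` and `O=[C:5]=[O:2]`.

Now the bonds. C1-C5 breaks. C3-O2 breaks. C1-C3 rises to a double bond, and C5-O2 rises to a double bond. So the ring comes apart into an alkene with two hydroxyl groups on one end, and carbon dioxide. The reacting atoms form a ring of four atoms at the transition state.

What would one expect from this alone? The forecaster reasoned that such a ring opening should pass through a single transition state with no intermediate. It thought that the two breaking bonds would not give way evenly. The forecaster judged the carbon-oxygen bond to be the more polar and the weaker of the two. Stretching it should put positive character on C3 and negative character on O2. The forecaster argued that the methyl group on C3 would support that positive character, so that C3-O2 should loosen first. The forecaster assumed that C1 would take on carbanion-like character as C1-C5 lengthens, and that the hydroxyl groups would not help with that. So C1-C5 was expected to come second. On the height, the forecaster reasoned that opening the small ring and making carbon dioxide should ease the cost. It thought that breaking two sigma bonds with only partial payback from the new pi bonds would keep the price up. The forecaster concluded that the transition state should sit in the middle of the path.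

Now I walk the path. I need conventions before any number. On energies: what follows is electronic energy at B3LYP-D3(BJ)/def2-SVP in the gas phase wherever nothing else is named, with each barrier counted from the minimum at the reactant end of the path. On bonding: by bond order is meant the Wiberg bond order in the IAO basis, by charge the IAO charge.

I look at the two breaking bonds near the reactant end. The calculation finds that at 4% of the stretch of the path in which the bonds change the electronic energy at B3LYP-D3(BJ)/def2-SVP in the gas phase is 13.4 kcal/mol above the minimum at the reactant end of the path, with C1-C5 at 1.52 Å (bond order 0.88), C3-O2 at 1.72 Å (0.76).

Next I go to the top of the profile and look at the same two bonds. There, at 51% of that stretch the energy is 38.0 kcal/mol, with C1-C5 at 1.72 Å (bond order 0.60), C3-O2 at 2.20 Å (0.20).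

Where does the top lie? The blind forecast that the transition state would be central holds: judged by how far the bond changes have come, the transition state is central.

Which bond goes first? Turning to the sequence: the forecast that C3-O2 would change before C1-C5 along the path holds: along the path C1-C5 lags behind C3-O2.

Is there any stop on the way? The forecast that the path would run in one stage holds: the path has a single stage.

How high is the climb? The path's own profile has a 38.0 kcal/mol barrier in electronic energy above the minimum at the reactant end of the path at B3LYP-D3(BJ)/def2-SVP in the gas phase. A single-point energy on the same geometries yields a 42.8 kcal/mol barrier in electronic energy above the minimum at the reactant end of the path at ωB97M-V/def2-TZVP//B3LYP-D3(BJ)/def2-SVP in the gas phase. As for the height, the blind forecast of 36.0 kcal/mol for the barrier in electronic energy above the minimum at the reactant end of the path at B3LYP-D3(BJ)/def2-SVP in the gas phase came out 2.0 kcal/mol too low, which counts as a hit.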